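The problem as set: for `CN(C)[CH2:7][C:4]#[N:5]>>CN(C)[CH2:7][N+:5]#[C-:4]`, treated at B3LYP/def2-SVP on geometries from B3LYP-D3(BJ)/def2-SVP in the gas phase, what is the barrier in electronic energy, counted from the minimum at the reactant end of the path? And what are the lengths of C7-N5 and C7-C4 at the transition state?

The drawn structures settle the bookkeeping. The methylene carbon C7, which also bears the dimethylamino group, leaves the carbon end of the cyano group and arrives at its nitrogen end. C7-C4 breaks and C7-N5 forms, and the three reacting atoms make up a three-membered ring at the saddle point.

From the structures alone, the forecaster expected a bridged arrangement in which C7 should sit roughly equidistant from the two ends of the triple bond while the cyano fragment pivots. Two strong sigma bonds would be exchanged, so the barrier should be intrinsically large. The forecaster reasoned that the amine lone pair next to C7 might stabilise positive character there, trimming the barrier somewhat and stretching both partial bonds slightly.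

On the energy, at this level of theory, the blind forecast of 62.0 kcal/mol for the barrier in electronic energy above the minimum at the reactant end of the path at B3LYP/def2-SVP//B3LYP-D3(BJ)/def2-SVP in the gas phase came out 15.4 kcal/mol too high. The geometry gives the two verdicts on distance. For the forming bond, the blind forecast of 1.97 Å for C7-N5 at the transition state came out 0.31 Å too short. For the breaking bond, the forecast of 1.88 Å for C7-C4 came out 0.36 Å too short. The bond orders at this geometry show that the Wiberg bond order (IAO basis) of C7-N5 at the transition state, 0.20, is smaller than that of C7-C4, 0.26.

To sum up, the barrier is 46.6 kcal/mol in electronic energy, counted from the reactant, at B3LYP/def2-SVP in the gas phase. At the saddle point C7-N5 is 2.28 Å and C7-C4 is 2.24 Å.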